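How high is the barrier when `CO[C:7]1=[CH:1][CH2:9]N(C)[CH2:6]1` gives off dihydrogen and becomes `COc1ccn(C)c1`, and how close did a forecast from the structures alone come?

Start with what the forecaster could see, and what not. It had the structures and the list of bonds that change, along with the level and the medium; it had no number of the calculation. So let us look at the drawing as it did. The ring of `CO[C:7]1=[CH:1][CH2:9]N(C)[CH2:6]1` has five atoms: C7, C1, C9, the nitrogen and C6. C7 carries the methoxy group and is doubly bonded to C1, and the nitrogen carries a methyl group. C9 and C6 flank the nitrogen, and each gives up one hydrogen: H9 from C9, H6 from C6. H9-C9 and C6-H6 break, and H9-H6 forms. C9-C1 rises to a double bond, C7-C6 rises to a double bond, and C1-C7 drops to a single bond.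

From this picture the forecaster concluded that the step would be a single concerted elimination. The forecaster thought that H9-C9 and C6-H6 would have to stretch at once while H9-H6 was only partly made. It reasoned that this demand would set the height of the barrier, and it guessed a single figure from that. The forecaster reasoned that the two hydrogens would have to be brought within bonding distance of each other, and it judged that this would keep the transition state central. It expected H9-C9 to be stretched clearly beyond a normal bond and H9-H6 to stay clearly longer than in free dihydrogen.

Now to the saddle point of the step, which has a single imaginary frequency of 1613i cm-1. In that motion, H9-H6 makes up 57% of the stretching of the three forming and breaking bonds in the imaginary mode. For the bond being made, the optimised structures give an H9-H6 distance of 0.76 Å at the product end of the path and an H9-H6 distance of 1.10 Å at the transition state. The forecast of 1.00 Å for H9-H6 was 0.10 Å too short, which counts as a hit. On the side of the bonds being broken, the calculation has an H9-C9 distance of 1.12 Å at the reactant end of the path and an H9-C9 distance of 1.52 Å at the transition state. The forecast of 1.50 Å for H9-C9 was 0.02 Å too short, which counts as a hit. The partner bond on the other flank of the nitrogen comes with a C6-H6 distance of 1.12 Å at the reactant end of the path and a C6-H6 distance of 1.51 Å at the transition state.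

How far has each bond come? For this question, the charges are IAO charges and the bond orders are of Wiberg's kind, in the IAO basis, at B3LYP-D3(BJ)/def2-SVP. The saddle point carries an H9-H6 bond order of 0.41 at the transition state, an H9-C9 bond order of 0.47 and a C6-H6 bond order of 0.47. Inside the ring stand a C9-C1 bond order of 1.20, a C7-C6 bond order of 1.17 and a C1-C7 bond order of 1.56. Among the charges, the calculation has H9 with a charge of 0.09 e at the reactant end of the path beside H9 with a charge of -0.04 e at the transition state. For the other hydrogen it has H6 with a charge of 0.10 e at the reactant end of the path beside H6 with a charge of -0.02 e at the transition state. Counted bond by bond, H9-H6 has made 41% of its change in bond order, and H9-C9 has made 49% of its change in bond order. C6-H6 and H9-C9 are about equally far along at the transition state. On average the three forming and breaking bonds stand at 46% of their change in bond order at the transition state, with a synchronicity of 0.94 at the transition state. The blind forecast that the transition state would be central holds: the saddle point is central. The path runs in one stage, and along the path C6-H6 and H9-C9 change together.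

What remains is the climb itself, and the energies need their convention first: barriers are counted from the reactant at its lowest located minimum; unless something else is named they are given in electronic energy, in the gas phase, at B3LYP-D3(BJ)/def2-TZVP//B3LYP-D3(BJ)/def2-SVP. Across the whole step the calculation has a reaction energy in electronic energy between the separate, relaxed molecules of the two sides at B3LYP-D3(BJ)/def2-TZVP//B3LYP-D3(BJ)/def2-SVP in the gas phase that comes to 8.9 kcal/mol. For the saddle point, on the geometries optimised at B3LYP-D3(BJ)/def2-SVP, the saddle point's and those of the minima on both sides, the barrier in electronic energy above the reactant at its lowest located minimum in the gas phase comes to 48.1 kcal/mol at B3LYP-D3(BJ)/def2-SVP, 52.6 kcal/mol at B3LYP/6-31G(d), 51.0 kcal/mol at B3LYP-D3(BJ)/6-31G(d), 47.4 kcal/mol at PBE0-D3(BJ)/def2-SVP and 49.0 kcal/mol at B3LYP-D3(BJ)/def2-TZVP. The blind forecast of 44.0 kcal/mol for the barrier in electronic energy above the reactant at its lowest located minimum at B3LYP-D3(BJ)/def2-TZVP//B3LYP-D3(BJ)/def2-SVP in the gas phase was 5.0 kcal/mol too low.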